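One swap separates these two reactions, and it sits on the thiol: the 2-fluorophenyl member starts from `Fc1ccccc1CS`, the 4-bromophenyl member from `SCc1ccc(Br)cc1`. Both share the other reactant, `[O-][O+]=C1CCC1`. Written out with atom labels for the 2-fluorophenyl member, the step is `C1C[C:7](=[O+:8][O-:3])C1.Fc1ccccc1C[SH:9]>>Fc1ccccc1C[S:9][C:7]1([O:8][OH:3])CCC1`.

Reading the drawing: C7 is a ring carbon, double-bonded to O8, and O8 carries the formal positive charge and is bonded to O3, which carries the negative one. S9 holds H9. The bonds that must change: C7-S9 forms, O3-H9 forms, S9-H9 breaks, and C7-O8 drops to a single bond.

Where is the halogen relative to all that? On the aromatic ring, which is neither an atom that gains or loses a bond nor a neighbour of one. S9 is bonded to a methylene carbon, and that carbon to the ring. Fluorine stands on the ring carbon next to that attachment point, bromine on the ring carbon opposite it.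

Open questions, then. What does the swap do to the barrier? What happens to each changing bond at the transition state? Where does the step end up?

The setting, unless another is named: electronic energy, ωB97M-V/def2-TZVP//B3LYP-D3(BJ)/def2-SVP, the gas phase, with a barrier measured from the separated molecules. Now the barrier. From the 2-fluorophenyl member to the 4-bromophenyl member the barrier in electronic energy above the separated molecules at ωB97M-V/def2-TZVP//B3LYP-D3(BJ)/def2-SVP in the gas phase goes down by 1.1 kcal/mol, from -8.0 kcal/mol to -9.1 kcal/mol.

On to the transition states. The bond orders are of Wiberg's kind, in the IAO basis, at B3LYP-D3(BJ)/def2-SVP. The transition state is early in both members.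

S9 is the reacting atom on the side of the swap, with the methylene carbon between it and the ring. So start at the new contact that S9 makes. C7-S9 at the transition state of the 2-fluorophenyl member, 2.69 Å, is shorter than that bond at the transition state of the 4-bromophenyl member, 2.77 Å.

Then the hydrogen in transit between S9 and O3. The 2-fluorophenyl member shows lengths of 2.69 Å for C7-S9 and 1.50 Å for O3-H9 and 1.48 Å for S9-H9 at the transition state of the 2-fluorophenyl member. The 4-bromophenyl member shows lengths of 2.77 Å for C7-S9 and 1.49 Å for O3-H9 and 1.48 Å for S9-H9 at the transition state of the 4-bromophenyl member. Side by side, the two members are about the same in the O3-H9 distance, the S9-H9 distance, the share of its change in bond order that C7-S9 has made, the share of its change in bond order that O3-H9 has made and the share of its change in bond order that S9-H9 has made, all at the transition state.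

Within each member, how do the two bonds to the hydrogen compare? At the transition state of the 2-fluorophenyl member, O3-H9 and S9-H9 are about equally far along, and O3-H9 and S9-H9 are about equally far along at the transition state of the 4-bromophenyl member. With both bonds at S9 in view, S9-H9 and C7-S9 are about equally far along at the transition state of the 4-bromophenyl member.

Where does the step end? The reaction energy in electronic energy between the separate, relaxed molecules of the two sides at ωB97M-V/def2-TZVP//B3LYP-D3(BJ)/def2-SVP in the gas phase for the 2-fluorophenyl member, -51.3 kcal/mol, and that for the 4-bromophenyl member, -50.9 kcal/mol, are about the same.

One look back at the barriers: the barrier in electronic energy above the separated molecules at B3LYP-D3(BJ)/def2-SVP in the gas phase for the 2-fluorophenyl member, -13.8 kcal/mol, and that for the 4-bromophenyl member, -14.1 kcal/mol, are about the same.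

Does the C7-S9 distance at the transition state go along with the barrier in this pair?

In this pair the lower barrier in electronic energy above the separated molecules at ωB97M-V/def2-TZVP//B3LYP-D3(BJ)/def2-SVP in the gas phase goes with the longer C7-S9 distance at the transition state.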